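How does the step `C[CH2:8][OH:6].CC(C)(C)[CH:4]=[O:1]>>CC(C)(C)[CH:4]([O:1][CH2:8]C)[OH:6]` run, how high is its barrier, and in what sequence do its bonds change? On the left, C8 is a methylene carbon that carries a methyl group and is bonded to the hydroxyl oxygen O6. Beside it stands the carbonyl partner, in which C4 carries a tert-butyl group and a hydrogen and is double-bonded to O1. On the right, C4 carries both oxygens, its tert-butyl group and its hydrogen. O6 keeps its hydrogen, and O1 now carries the ethyl group, so C8 has moved from one oxygen to the other. This is therefore no simple addition of the hydroxyl group across the carbonyl group. C4-O6 forms, O1-C8 forms, C8-O6 breaks, and C4-O1 drops to a single bond. At the transition state the reacting atoms C4, O1, C8 and O6 form a ring of four atoms.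

The forecaster reasoned that the transfer of C8 would resemble a front-side substitution at a primary, saturated carbon. It thought such a transfer intrinsically costly because that carbon could not invert. The forecaster argued that the barrier would carry this cost in full, with no acid or base to relay protons. The forecaster expected O6 to approach C4 considerably before C8 was disturbed, since it pictured C4 as the natural electrophile and O6 as the natural nucleophile. The forecaster reasoned that the alkyl transfer would be the hard part, so the saddle point should come with C8 midway between the oxygens and with C4-O6 already largely made. The forecaster concluded that the transition state would be late and that the path would run in two stages through one saddle, addition and then the ethyl shift.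

The path comes next, from the reactant end. For all that follows, unless something else is named, an energy here is an electronic energy at B3LYP-D3(BJ)/def2-SVP in the gas phase, and a barrier is counted from the complex of the two partners. The bond orders are of Wiberg's kind, in the IAO basis and the charges are IAO charges. Three distances are the ones to watch: C4-O6, O1-C8 and C8-O6. Where do they stand on the way up? 25% into the stretch of the path in which the bonds change, the electronic energy at B3LYP-D3(BJ)/def2-SVP in the gas phase stands at 29.6 kcal/mol above the complex of the two partners; C4-O6 is 1.87 Å long (bond order 0.30), O1-C8 is 2.45 Å long (0.02), C8-O6 is 1.56 Å long (0.88).

Where does the transition state lie on this path? The transition state comes at 61% of the stretch of the path in which the bonds change. As to its place, the blind forecast that the transition state would be late does not hold: judged by how far the bond changes have come, the transition state is central. How high does the saddle point stand? The calculation gives a barrier of 65.7 kcal/mol in electronic energy above the complex of the two partners at B3LYP-D3(BJ)/def2-SVP in the gas phase. Beside it stands a barrier of 66.8 kcal/mol in electronic energy above the complex of the two partners at ωB97M-V/def2-TZVP//B3LYP-D3(BJ)/def2-SVP in the gas phase. The height: the blind forecast of 52.0 kcal/mol for the barrier in electronic energy above the complex of the two partners at B3LYP-D3(BJ)/def2-SVP in the gas phase was 13.7 kcal/mol too low.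

Do the bonds change together or one after the other? Along the path C4-O6 changes before O1-C8. C4-O6 is half changed at 41% of the stretch of the path in which the bonds change, and O1-C8 is half changed at 67% of that stretch. The blind forecast that the path would run in two stages does not hold: along the path the bonds change in one stage. For the two bonds at O6, the forecast that C4-O6 would change before C8-O6 along the path has the numbers leaning in its favour: the bond orders on the way up put C4-O6 ahead, though the lead is not wide enough on every measure for a firm call.

The new bond to O1 and the lost bond to O6 are the ones to read at the last point told here. What does the ring of atoms look like at the close of the stretch? 100% into the stretch of the path in which the bonds change, the electronic energy at B3LYP-D3(BJ)/def2-SVP in the gas phase stands at 21.7 kcal/mol above the complex of the two partners; C4-O6 is 1.40 Å long (bond order 0.96), O1-C8 is 1.72 Å long (0.84), C8-O6 is 2.40 Å long (0.03). At 100% of that stretch the path is not yet at its end: the energy there lies 31.4 kcal/mol above the minimum at the product end of the path. The calculation puts the whole step at a reaction energy of -9.7 kcal/mol in electronic energy between the minima at the two ends of the path at B3LYP-D3(BJ)/def2-SVP in the gas phase.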